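In `O=[N+]([O-])c1ccc([C:8]#[N+:6][N-:9][CH:1]=[CH2:2])cc1>>O=[N+]([O-])c1ccc([C:8]2=[N:6][N:9]=[CH:1][CH2:2]2)cc1` one bond has to be made, C8-C2, and none has to be broken outright; N9-C1, C8-N6, C1-C2 and N9-N6 are the other bonds in play, and each of them stays in place as a link between its two atoms.

As drawn, from left to right, this step is a 1,5-electrocyclisation of an N-vinyl nitrile imine.

The reactant `[CH2:2]=[CH:1][N-:9][N+:6]#[C:8]c1ccc([N+](=O)[O-])cc1` is an open chain of five heavy atoms attached to a benzene ring, linked as C8, N6, N9, C1, C2. C8 is the atom that carries the benzene ring, and that ring bears a nitro group para to C8. C8 is drawn triply bonded to N6, which has a formal positive charge. N9 has a formal negative charge and is joined by single bonds to N6 and C1. C1 bears one hydrogen and a double bond to C2, and C2 is a terminal methylene carbon with two hydrogens.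

C8 and C2 are the two ends of that chain, so the new bond C8-C2 closes a ring. N9-C1 rises to a double bond. C1-C2 drops to a single bond. C8-N6, drawn triple in the reactant, is drawn double in the product. N9-N6 is drawn single on both sides.

The product `O=[N+]([O-])c1ccc([C:8]2=[N:6][N:9]=[CH:1][CH2:2]2)cc1` has a new five-membered ring of three carbons and two adjacent nitrogens. In it C8 bears the nitrophenyl group, C1 its one hydrogen and C2 its two hydrogens, while N6 and N9 bear no substituent outside the ring and no formal charge.

Counted from the reactant at its lowest located minimum; in this class one molecule passes through the saddle point; all at B3LYP-D3(BJ)/def2-SVP in the gas phase, the geometries and harmonic frequencies too.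

Added here is the change in zero-point energy, the energy that a molecule's vibrations keep even at absolute zero.

18.7 kcal/mol in electronic energy, 18.1 kcal/mol with zero-point energy: a correction of -0.6 kcal/mol.

Four in five of 99 counted reactions of the class show a correction from -0.8 kcal/mol to -0.5 kcal/mol, median -0.7 kcal/mol.

A margin of 0.2 kcal/mol around the electronic barrier less 0.7 kcal/mol took in at least four in five of these reactions: keep it for a further reaction.

Here: 18.0 kcal/mol with the median correction, 18.1 kcal/mol by the calculation: 0.1 kcal/mol apart, inside the margin.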